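How high is the barrier for joining the aryl ring of this palladium complex to its bound alkene? The step is drawn here: `[Pd:3]<-1([Br:1])(<-[C:6]2N(C=CN2C(C)C)C(C)C)([c:2]2ccccc2/C=N/N/C(N/N=C/c2c(cccc2)Cl)=N\[H])<-[CH2:4]=[CH:5]1C(OC)=O>>[Pd:3]<-12([Br:1])(<-[c:2]3([CH2:4][C@@H:5]2C(=O)OC)cccc[c]31/C=N/N/C(N/N=C/c1c(cccc1)Cl)=N\[H])<-[C:6]1N(C=CN1C(C)C)C(C)C`. The step is the shift of an aryl carbon from palladium to a bound alkene. In the drawing C2-C4 forms while Pd3-C4 breaks and Pd3-C2 loosens. OrbMol v2 (a neural network potential) gave the geometries and energies. At the start Pd3 carries a diisopropyl imidazolylidene carbene and bromide. The alkene C4-C5 also sits on Pd3, with a methyl ester on C5, and the aryl ring carries a hydrazone-type chain ending in a chlorophenyl ring on the carbon next to C2. At the start C2 stands across Pd3 from Br1, at the end C5 from C6; rearranged forms were not examined. At the start the alkene already lies in the plane of the other ligands, and the cost of turning it from an upright form is not counted. At the end the ring that moved is held side-on by Pd3, through C2 and a neighbouring carbon, drawn as two arrows.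

The forecaster was given the drawing, the kind of step, the method and a note on the starting form, but no number. The forecaster reasoned that the alkene, lying beside C2 in the coordination plane, needed little reorganisation before insertion. It took the strongly donating carbene, opposite the alkene, to weaken the metal-alkene hold and lift the starting energy a little, and it mistakenly took the bromide opposite C2 to leave the Pd3-C2 bond fairly labile, though bromide has a rather weak trans influence and does little to loosen that bond. It judged that the ester made the alkene electron-poor, which suited a nucleophilic aryl attacking the terminal carbon C4 while C5 became the metal-bound alkyl carbon. Against this it weighed a neutral complex, less electrophilic than a cationic one, and an ortho arm that added crowding and had to twist as the ring rotated, and it settled on a moderate barrier. It also judged that trading a carbon-carbon pi bond and a metal-aryl bond for a carbon-carbon sigma bond and a metal-alkyl bond was clearly downhill, helped by the side-on contact at the ipso carbon, though the alkyl bond was weaker than the aryl one. The saddle point was pictured as a cyclic arrangement of Pd3, C2, C4 and C5, slightly early, with the Pd3-C2 bond only modestly stretched because the ipso carbon stayed bound throughout.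

C2-C4 passes from 2.69 Å through 1.96 Å at the transition state to 1.52 Å; the guess for C2-C4 in the transition structure, 2.05 Å, turned out 0.09 Å too long. Pd3-C2 moves from 2.03 Å in the first minimum to 2.11 Å in the transition structure; for Pd3-C2 at the saddle the guess stood at 2.12 Å, 0.01 Å too long. Pd3-C4 moves from 2.32 Å in the first minimum to 2.33 Å at the saddle point and to 2.73 Å in the second minimum. At the saddle point Pd3-C5 is 2.12 Å, in the second minimum 2.09 Å. In the first minimum C5-C4 is 1.36 Å, at the transition state 1.43 Å, in the second minimum 1.53 Å. Pd3-C6 passes from 1.99 Å through 2.03 Å at the transition state to 2.07 Å. In the first minimum Pd3-Br1 is 2.53 Å, at the saddle point 2.46 Å, in the second minimum 2.44 Å. OrbMol v2 approximates ωB97M-V/def2-TZVPD, and a small network trained at this level on similar steps corrected its electronic energies. At the transition state the angle C6-Pd3-Br1 comes to 88°; it is 85° in the first minimum and 89° in the second minimum. Energies are gas-phase electronic energy, counted from the starting minimum. The barrier amounts to a climb of 12.0 kcal/mol to the saddle point. One initial conformer lies behind the barrier. For the barrier the guess was 16.0 kcal/mol, 4.0 kcal/mol too high. The step ends 9.3 kcal/mol below its start; on end minus start the forecaster named -14.0 kcal/mol, which is 4.7 kcal/mol too low. The second minimum faces 21.3 kcal/mol for the reverse step.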